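Start with what hangs on the reacting carbons. The diene `Cl/[CH:6]=[CH:2]\[CH:4]=[CH2:5]` carries a chlorine on C6, one end of its four-carbon chain, while the other end, C5, is a plain methylene. In the alkene partner `COC(=O)[C:1](Br)=[CH2:9]`, C1 bears both a bromine and the methyl ester group, and C9 is an unsubstituted methylene end. The product `COC(=O)[C@@:1]1(Br)[CH2:5][CH:4]=[CH:2][C@@H:6](Cl)[CH2:9]1` is a cyclohexene, so the bookkeeping is easy to follow. Two bonds form, namely C5-C1 and C6-C9. C5-C4 drops to a single bond, and so do C2-C6 and C1-C9. C4-C2 rises to a double bond. The substituted carbon C1 joins the free end C5, and the chlorine-bearing C6 joins the free end C9, which leaves the product with two stereocentres, at C1 and at C6.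

At the saddle point the reacting atoms form a ring of six atoms, with the diene s-cis and the approach exo. The saddle point and the minima on both sides of it were optimised at B3LYP-D3(BJ)/def2-SVP in the gas phase; all other levels below are single points on those geometries.

How high is the climb to this saddle point, and how does the answer depend on the level that is asked? A word on conventions comes before any energy: what follows is electronic energy at B3LYP-D3(BJ)/def2-SVP in the gas phase wherever nothing else is named, with each barrier counted from the separated molecules. For the geometry's own level the result is a barrier of 17.7 kcal/mol in electronic energy above the separated molecules at B3LYP-D3(BJ)/def2-SVP in the gas phase. Beside it stands a reaction energy of -49.5 kcal/mol in electronic energy between the separate, relaxed molecules of the two sides at B3LYP-D3(BJ)/def2-SVP in the gas phase.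

What does a change of basis set alone do to the number? With the second basis set, on the same geometries, the result is a barrier of 18.0 kcal/mol in electronic energy above the separated molecules at B3LYP-D3(BJ)/6-31G(d)//B3LYP-D3(BJ)/def2-SVP in the gas phase, and going from B3LYP-D3(BJ)/def2-SVP to B3LYP-D3(BJ)/6-31G(d)//B3LYP-D3(BJ)/def2-SVP, in electronic energy in the gas phase, moves the barrier, counted from the separated molecules, by 0.3 kcal/mol, which counts as about the same. The third basis set comes next, where the calculation finds a barrier of 22.0 kcal/mol in electronic energy above the separated molecules at B3LYP-D3(BJ)/def2-TZVP//B3LYP-D3(BJ)/def2-SVP in the gas phase. Set against the starting level, going from B3LYP-D3(BJ)/def2-SVP to B3LYP-D3(BJ)/def2-TZVP//B3LYP-D3(BJ)/def2-SVP, in electronic energy in the gas phase, raises the barrier, counted from the separated molecules, by 4.3 kcal/mol. The reaction energy was evaluated there as well, and it comes out as a reaction energy of -41.2 kcal/mol in electronic energy between the separate, relaxed molecules of the two sides at B3LYP-D3(BJ)/def2-TZVP//B3LYP-D3(BJ)/def2-SVP in the gas phase.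

Now to the remaining levels, taken one by one. On the same geometries, the next of them returns a barrier of 21.4 kcal/mol in electronic energy above the separated molecules at M06-2X/6-31G(d)//B3LYP-D3(BJ)/def2-SVP in the gas phase, and going from B3LYP-D3(BJ)/def2-SVP to M06-2X/6-31G(d)//B3LYP-D3(BJ)/def2-SVP, in electronic energy in the gas phase, raises the barrier, counted from the separated molecules, by 3.7 kcal/mol. Its companion value is a reaction energy of -53.7 kcal/mol in electronic energy between the separate, relaxed molecules of the two sides at M06-2X/6-31G(d)//B3LYP-D3(BJ)/def2-SVP in the gas phase. Two levels remain. For one of them, going from B3LYP-D3(BJ)/def2-SVP to ωB97M-V/def2-TZVP//B3LYP-D3(BJ)/def2-SVP, in electronic energy in the gas phase, raises the barrier, counted from the separated molecules, by 7.4 kcal/mol. For the other, going from B3LYP-D3(BJ)/def2-SVP to ωB97X-D/def2-TZVP//B3LYP-D3(BJ)/def2-SVP, in electronic energy in the gas phase, raises the barrier, counted from the separated molecules, by 9.7 kcal/mol.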